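The forecaster in this case saw the structures, the bonds that change, the level, the medium and what was asked, and it saw no number of the calculation. Its reasoning had to start from the drawing. The step is written `C[S:9]Cc1ccccc1Cl.CC(=O)[CH2:4][Br:6]>>CC(=O)[CH2:4][S@@+:9](C)Cc1ccccc1Cl.[Br-:6]`. The step drawn here, read from left to right, is a bimolecular alkylation of a sulfide by an alkyl halide to a sulfonium salt. Partner A is `C[S:9]Cc1ccccc1Cl`, which bears S9, and partner B is `CC(=O)[CH2:4][Br:6]`, which bears C4 and Br6. In the drawing, S9 carries a methyl group and a benzyl group, and the ring of that benzyl group bears a chlorine on the carbon next to the point of attachment. C4 is a methylene carbon between the carbonyl carbon and Br6. S9-C4 forms and C4-Br6 breaks, and the drawn products carry a positive formal charge on sulfur and a negative one on bromide.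

The forecaster reasoned that two neutral partners giving an ion pair should pass through a charge-separated transition state, and that the polar medium should keep the barrier in check. The forecaster thought that the carbonyl group beside C4 should activate that carbon toward displacement, and that bromide should be a good leaving group. It judged that sulfur should be well matched to a soft carbon but a fairly weak nucleophile in absolute terms. It reasoned that the ortho chlorine should reduce that nucleophilicity a little. The forecaster concluded that the free energy barrier from the encounter complex should be typical of a sulfide meeting an activated bromide in a polar medium. The forecaster pictured the new bond to sulfur as still long at the transition state. It expected the bond to bromine to be stretched beyond its normal value. The forecaster reasoned that the ion pair would be favourable in a polar medium yet not strongly downhill; it concluded that the transition state should be central, neither early nor late.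

The geometry comes next. The optimised saddle point has a single imaginary frequency of 393i cm-1. Along the path the bonds change in one stage. The account begins with the bond that joins the two partners. The path has S9-C4 measuring 1.83 Å at the product end of the path and S9-C4 measuring 2.43 Å at the transition state. The forecast of 2.40 Å for S9-C4 was 0.03 Å too short, which counts as a hit. The bond to the departing bromine is the second length to examine. The path has C4-Br6 measuring 1.99 Å at the reactant end of the path and C4-Br6 measuring 2.48 Å at the transition state. The forecast of 2.35 Å for C4-Br6 was 0.13 Å too short, which counts as a hit.

Lengths alone leave open how far each bond has travelled, so the electronic description is the next thing to consult. Here the charges are IAO charges and the bond orders are of Wiberg's kind, in the IAO basis, at B3LYP-D3(BJ)/ma-def2-SVP (with p functions on hydrogen). The saddle point has S9-C4 with a bond order of 0.40 at the transition state and C4-Br6 with a bond order of 0.44. S9-C4 stands at 41% of its change in bond order, and C4-Br6 stands at 54% of its change in bond order. On average the two forming and breaking bonds stand at 47% of their change in bond order. The blind forecast that the transition state would be central holds: the transition state is central. The motion across the saddle point can be described as well. Of the stretching of the two forming and breaking bonds in the imaginary mode, S9-C4 makes up 54%, and of the stretching of the two forming and breaking bonds in the imaginary mode, C4-Br6 makes up 46%.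

The charges on the three reacting atoms are best read in pairs. For the sulfur the calculation has S9 with a charge of 0.07 e at the reactant end of the path and S9 with a charge of 0.33 e at the transition state. For the methylene carbon it has C4 with a charge of -0.30 e at the reactant end of the path and C4 with a charge of -0.22 e at the transition state. For the bromine it has Br6 with a charge of -0.09 e at the reactant end of the path and Br6 with a charge of -0.54 e at the transition state.

That leaves the energies. Barriers are counted from the complex of the two partners; unless something else is named they are given in free energy (harmonic, 1 M), in a conductor-like polarizable continuum model of acetonitrile, at ωB97M-V/def2-TZVP//B3LYP-D3(BJ)/ma-def2-SVP (with p functions on hydrogen); the geometries were optimised in that medium too. The electronic climb can be divided between the two partners and their contact. The 0.4 kcal/mol of electronic energy to distort partner A, the 22.1 kcal/mol of electronic energy to distort partner B and the electronic interaction energy of -16.2 kcal/mol between them add up to the barrier of 6.3 kcal/mol in electronic energy above the separated molecules at B3LYP-D3(BJ)/ma-def2-SVP (with p functions on hydrogen) in a conductor-like polarizable continuum model of acetonitrile. The electronic distortion energy of partner A at B3LYP-D3(BJ)/ma-def2-SVP (with p functions on hydrogen) in a conductor-like polarizable continuum model of acetonitrile, 0.4 kcal/mol, is smaller than that of partner B, 22.1 kcal/mol. The step as a whole comes to a -3.9 kcal/mol reaction energy in free energy (harmonic, 1 M) between the minima at the two ends of the path at ωB97M-V/def2-TZVP//B3LYP-D3(BJ)/ma-def2-SVP (with p functions on hydrogen) in a conductor-like polarizable continuum model of acetonitrile. The climb itself is a 19.4 kcal/mol barrier in free energy (harmonic, 1 M) above the complex of the two partners at ωB97M-V/def2-TZVP//B3LYP-D3(BJ)/ma-def2-SVP (with p functions on hydrogen) in a conductor-like polarizable continuum model of acetonitrile. The blind forecast of 18.0 kcal/mol for the barrier in free energy (harmonic, 1 M) above the complex of the two partners at ωB97M-V/def2-TZVP//B3LYP-D3(BJ)/ma-def2-SVP (with p functions on hydrogen) in a conductor-like polarizable continuum model of acetonitrile was 1.4 kcal/mol too low, which counts as a hit.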